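`C[C:3]1=[CH:5][C:9](=O)[C@:6]1(C)C1OCCO1`

Both paths start from a four-membered ring of C3, C5, C9 and C6. The ring holds a double bond between C3 and C5 and a carbonyl group at C9. C3 carries a methyl group. C6 carries a methyl group and a dioxolane ring, a five-membered ring with two oxygen atoms.

What happens to this ring? Both paths open it in a single step, and the list of changes is shared. C9-C6 breaks. C3-C6 rises to a double bond. C9-C5 rises to a double bond. C5-C3 drops to a single bond. At the end, C9 is doubly bonded to C5 and to its oxygen atom, and the four ring atoms form an open chain.

Where, then, is the fork? It lies in the name of the new double bond between C3 and C6. C3 holds its methyl group and the chain through C5 to C9, while C6 holds its methyl group and the dioxolane ring. The Z-alkene path is `C[C:3]1=[CH:5][C:9](=O)[C@:6]1(C)C1OCCO1>>C/[C:3]([CH:5]=[C:9]=O)=[C:6](\C)C1OCCO1`. The E-alkene path is `C[C:3]1=[CH:5][C:9](=O)[C@@:6]1(C)C1OCCO1>>C/[C:3]([CH:5]=[C:9]=O)=[C:6](/C)C1OCCO1`. C6 is a stereocentre, drawn in opposite senses in the two reactions. The two drawn reactants are mirror images, and either enantiomer can take either path.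

Two questions are open. How far has each path come at its transition state, and how high is each barrier?

Take the position of the saddle points. The bond orders are of Wiberg's kind, in the IAO basis and the charges are IAO charges, at B3LYP-D3(BJ)/def2-SVP. Along the opening of the ring, the transition state is late in both paths.

Now the height of each saddle point. Energies are given in electronic energy at ωB97M-V/def2-TZVP//B3LYP-D3(BJ)/def2-SVP in the gas phase, unless something else is named, and a barrier is counted from the reactant at its lowest located minimum. For the two ring openings, the barrier in electronic energy above the reactant at its lowest located minimum at ωB97M-V/def2-TZVP//B3LYP-D3(BJ)/def2-SVP in the gas phase on the E-alkene path, 32.3 kcal/mol, and that on the Z-alkene path, 32.5 kcal/mol, are about the same.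

Can the calculation separate the two paths? Set side by side, the barrier in electronic energy above the reactant at its lowest located minimum at ωB97M-V/def2-TZVP//B3LYP-D3(BJ)/def2-SVP in the gas phase of the Z-alkene path and that of the E-alkene path lie 0.2 kcal/mol apart, which counts as about the same. The E-alkene path and the Z-alkene path lie too close to name a winner.

What of the transition states themselves? C9-C6 is the bond that breaks, with C9 and C6 at its two ends, and these are the places to compare. The two paths are about the same in the share of its change in bond order that C9-C6 has made, the charge on C9 and the charge on C6, all at the transition state.

What separates the open chains from their reactants? The Z-alkene path has a reaction energy of 6.0 kcal/mol in electronic energy between the separate, relaxed molecules of the two sides at ωB97M-V/def2-TZVP//B3LYP-D3(BJ)/def2-SVP in the gas phase on the Z-alkene path. The E-alkene path has a reaction energy of 7.0 kcal/mol in electronic energy between the separate, relaxed molecules of the two sides at ωB97M-V/def2-TZVP//B3LYP-D3(BJ)/def2-SVP in the gas phase on the E-alkene path.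

The optimised geometries carry energies of their own, and the two saddle points can be compared on those as well. The barrier in electronic energy above the reactant at its lowest located minimum at B3LYP-D3(BJ)/def2-SVP in the gas phase on the E-alkene path, 29.5 kcal/mol, and that on the Z-alkene path, 29.5 kcal/mol, are about the same.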